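`NC(=O)[CH2:7][CH2:8][O:2][CH:5]=[O:4]`

Look at the ring of six atoms in which the bonds change: H7, C7, C8, O2, C5 and O4, all of them in this reaction: `NC(=O)[CH2:7][CH2:8][O:2][CH:5]=[O:4]>>NC(=O)[CH:7]=[CH2:8].[O:2]=[CH:5][OH:4]`. Follow the drawing around that ring. H7-C7 breaks and H7-O4 forms. C8-O2 breaks as well. C7-C8 rises to a double bond, O2-C5 rises to a double bond, and C5-O4 drops to a single bond. The step drawn here, read from left to right, is an ester pyrolysis (syn elimination of an acid from a carboxylic or carbonic ester).

How high is the saddle point on this path? And when you quote "the barrier", which number do you mean? Let us settle the convention: what follows is electronic energy at ωB97M-V/def2-TZVP on geometries from B3LYP-D3(BJ)/def2-SVP in the gas phase wherever nothing else is named, with each barrier counted from the reactant at its lowest located minimum. On that footing, the calculation gives a 46.0 kcal/mol barrier in electronic energy above the reactant at its lowest located minimum at ωB97M-V/def2-TZVP//B3LYP-D3(BJ)/def2-SVP in the gas phase.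

Now go from one kind of energy to the next. Take zero-point energy on board and you reach a 41.1 kcal/mol barrier in electronic energy with zero-point energy above the reactant at its lowest located minimum at ωB97M-V/def2-TZVP//B3LYP-D3(BJ)/def2-SVP in the gas phase. Seen as a shift, going from electronic energy to electronic energy with zero-point energy at B3LYP-D3(BJ)/def2-SVP in the gas phase lowers the barrier, counted from the reactant at its lowest located minimum, by 4.9 kcal/mol. What about enthalpy? For that kind of energy you have a 41.3 kcal/mol barrier in enthalpy above the reactant at its lowest located minimum at ωB97M-V/def2-TZVP//B3LYP-D3(BJ)/def2-SVP in the gas phase. Free energy is next, and the harmonic treatment brings a 40.9 kcal/mol barrier in free energy (harmonic, 1 atm) above the reactant at its lowest located minimum at ωB97M-V/def2-TZVP//B3LYP-D3(BJ)/def2-SVP in the gas phase. Treat the low modes after Grimme and you get a 40.9 kcal/mol barrier in free energy (low modes after Grimme, 1 atm) above the reactant at its lowest located minimum at ωB97M-V/def2-TZVP//B3LYP-D3(BJ)/def2-SVP in the gas phase. A standard state is the reference at which each species is counted: a concentration for dissolved molecules, a pressure for a gas. Change the standard state of that free energy and you read a 40.9 kcal/mol barrier in free energy (low modes after Grimme, 1 M) above the reactant at its lowest located minimum at ωB97M-V/def2-TZVP//B3LYP-D3(BJ)/def2-SVP in the gas phase.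

From where is all of this counted? So far, you have counted from the reactant at its lowest located minimum. The minimum at the reactant end of the path is a starting point of its own, and from there you have a 46.5 kcal/mol barrier in electronic energy above the minimum at the reactant end of the path at ωB97M-V/def2-TZVP//B3LYP-D3(BJ)/def2-SVP in the gas phase.

Where does the step lead? The step has a reaction energy of 3.5 kcal/mol in electronic energy between the minima at the two ends of the path at B3LYP-D3(BJ)/def2-SVP in the gas phase. It also has a reaction energy of 6.3 kcal/mol in electronic energy between the minima at the two ends of the path at ωB97M-V/def2-TZVP//B3LYP-D3(BJ)/def2-SVP in the gas phase.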